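Groups at the reacting atoms, as drawn in `[H]/N=[CH:1]\C.[H]/N=[C:9](\C)[O:7]C>>C[OH:7].[H]/N=[C:1](C)/[C:9](C)=N/[H]`: C1 carries a methyl group and H1, C9 carries a methyl group and O7, and O7 in turn bears a methyl group. The bonds that change in this step: a carbon-carbon bond forms, a hydrogen-oxygen bond forms, a carbon-hydrogen bond breaks and a carbon-oxygen bond breaks; the members of its class, steps that start from two molecules, drawn from a public data set and recomputed here, share this pattern. For the class it counts which bonds change and which of them share an atom, nothing else in the molecules; no member has more than 10 non-hydrogen atoms. The molecule holding C1 is an imine: C1 is double-bonded to a nitrogen that bears one hydrogen, and H1 is the hydrogen on that carbon. The molecule holding C9 is an imidate: C9 is also double-bonded to a nitrogen bearing one hydrogen, and O7 is the oxygen of its methoxy group. C1-H1 and C9-O7 are the two bonds that break, one in each molecule, and O7-H1 and C9-C1 are the two new bonds, each joining atoms of the two different molecules. At the saddle point C1, H1, O7 and C9 form a ring of four atoms. What is new on the product side: the C9-C1 bond links the two imine carbons into a diimine, with C1 and C9 each bearing a methyl group and a double bond to nitrogen. O7 now bears the former H1 and its methyl group, and the second product is methanol. On geometries from B3LYP-D3(BJ)/def2-SVP throughout: electronic energies in the gas phase, with barriers from the separated molecules. This step's barrier is 77.1 kcal/mol at B3LYP-D3(BJ)/def2-SVP and 84.3 kcal/mol at ωB97M-V/def2-TZVP: it moves by +7.2 kcal/mol. The 72 steps of its class computed alike show +6.3 kcal/mol in the median for that change, eight of ten between +4.5 kcal/mol and +8.4 kcal/mol: this step lies inside that span. For a next step of this class computed alike, add the class's median to its barrier at B3LYP-D3(BJ)/def2-SVP and allow 2.1 kcal/mol either way for the barrier at ωB97M-V/def2-TZVP: of the steps counted, eight of ten or more bear that out. With nothing added this step's barrier at B3LYP-D3(BJ)/def2-SVP lies 7.2 kcal/mol from the one at ωB97M-V/def2-TZVP; the class's median brings it to 83.4 kcal/mol, which is 0.9 kcal/mol off: within the allowance. The 72 steps counted include this step.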